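Notes to self on this cycloaddition, starting from the drawings. The three-atom partner is `[CH:3]#[N+:5][NH-:4]`: C3 carries one hydrogen and is drawn with a triple bond to N5, N5 bears the formal positive charge, and N4 is the terminal nitrogen with one hydrogen and the formal negative charge. The alkene partner is `CN(C)C(=O)[C:9](C)=[CH2:1]`: C1 is an unsubstituted methylene end, while C9 carries both a methyl group and the dimethylamide carbonyl. In the product `CN(C)C(=O)[C@@:9]1(C)[NH:4][N:5]=[CH:3][CH2:1]1` two new bonds appear. C3-C1 forms, joining the carbon end of the three-atom unit to the methylene end. N4-C9 forms, which puts the nitrogen with its hydrogen on the carbon that already holds the methyl and the amide group, making C9 a stereocentre with four different neighbours. Along the way the C3-N5 triple bond is drawn as a double bond in the product, and C1-C9 drops to a single bond. The product ring as drawn has five members. At the saddle point the reacting atoms C1, C3, N5, N4 and C9 form a ring of five atoms.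

The saddle point and the minima on both sides were optimised at B3LYP-D3(BJ)/def2-SVP in the gas phase; each further level is a single point on those structures. Convention for the energies: what follows is electronic energy at B3LYP-D3(BJ)/def2-SVP in the gas phase wherever nothing else is named, with each barrier counted from the separated molecules.

Questions to keep open while reading on. How does the barrier of this one step differ when only the basis set is swapped? What happens on going to each of the two remaining levels? How high is the barrier at each level?

Shifts come ahead of the absolute values, taking the level with the same functional name as the starting point. For the basis set swap, in electronic energy in the gas phase, the change from B3LYP-D3(BJ)/def2-SVP to B3LYP-D3(BJ)/6-31G(d)//B3LYP-D3(BJ)/def2-SVP moves the barrier, counted from the separated molecules, by 0.6 kcal/mol, which counts as about the same. Next in the list, in electronic energy in the gas phase, the change from B3LYP-D3(BJ)/def2-SVP to M06-2X/6-31G(d)//B3LYP-D3(BJ)/def2-SVP raises the barrier, counted from the separated molecules, by 1.2 kcal/mol. For the remaining level, in electronic energy in the gas phase, the change from B3LYP-D3(BJ)/def2-SVP to ωB97X-D/def2-TZVP//B3LYP-D3(BJ)/def2-SVP raises the barrier, counted from the separated molecules, by 6.7 kcal/mol.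

Now the barriers themselves, same order of levels: on the geometries optimised at B3LYP-D3(BJ)/def2-SVP, the saddle point's and those of the minima on both sides, the barrier in electronic energy above the separated molecules in the gas phase comes to 2.4 kcal/mol at B3LYP-D3(BJ)/def2-SVP, 1.8 kcal/mol at B3LYP-D3(BJ)/6-31G(d), 3.6 kcal/mol at M06-2X/6-31G(d) and 9.2 kcal/mol at ωB97X-D/def2-TZVP.

Reaction energies get their own paragraph. The geometry's own level yields a reaction energy of -62.9 kcal/mol in electronic energy between the separate, relaxed molecules of the two sides at B3LYP-D3(BJ)/def2-SVP in the gas phase. The single points then return a reaction energy of -64.1 kcal/mol in electronic energy between the separate, relaxed molecules of the two sides at B3LYP-D3(BJ)/6-31G(d)//B3LYP-D3(BJ)/def2-SVP in the gas phase. After that comes a reaction energy of -73.0 kcal/mol in electronic energy between the separate, relaxed molecules of the two sides at M06-2X/6-31G(d)//B3LYP-D3(BJ)/def2-SVP in the gas phase. The list closes with a reaction energy of -64.9 kcal/mol in electronic energy between the separate, relaxed molecules of the two sides at ωB97X-D/def2-TZVP//B3LYP-D3(BJ)/def2-SVP in the gas phase.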